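Exam question: for the step `FC(F)[C:5](=[CH2:2])[CH2:1][O:4][C:8]#[N:6]>>FC(F)[C:5]([CH2:2][N:6]=[C:8]=[O:4])=[CH2:1]`, how high is the barrier, and how far does the number differ from one level of theory to the next on the same optimised structures?

The ring of atoms in which the bonds change at the saddle point has six members: C2, C5, C1, O4, C8 and N6. On the left of the arrow, C1 carries O4, O4 carries C8, and C8 ends in N6 through a triple bond, while C5 holds C1 by a single bond, C2 by a double bond, and also bears the difluoromethyl group. On the right, C2 carries N6, N6 is double-bonded to C8, and C8 is double-bonded to O4, which is bound to nothing else. So N6-C2 forms and O4-C1 breaks in the same step. C5-C2 drops to a single bond, C1-C5 rises to a double bond, and C8-O4 rises to a double bond, while N6-C8 goes from a triple to a double bond. The difluoromethyl group stays on C5.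

The step drawn here, read from left to right, is a [3,3]-sigmatropic rearrangement of an allylic cyanate or thiocyanate to an isocyanate or isothiocyanate.

Two things are open. How high does the saddle point stand above the reactant, and how much energy does the step set free? And how far do those two numbers differ once the energies come from other levels on the same structures?

The saddle point and the minima on both sides were optimised at B3LYP-D3(BJ)/def2-SVP, in the gas phase, and every other level below is a single point on those geometries. Unless the sentence names something else, read every energy as electronic energy at B3LYP-D3(BJ)/def2-SVP in the gas phase and every barrier as measured from the reactant at its lowest located minimum. The calculation gives a 16.1 kcal/mol barrier at B3LYP-D3(BJ)/def2-SVP in the gas phase, in electronic energy, above the reactant at its lowest located minimum. For the step from left to right it finds a reaction energy of -32.1 kcal/mol at B3LYP-D3(BJ)/def2-SVP in the gas phase, in electronic energy, between the reactant and the product, each at its lowest located minimum.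

What comes out when the basis set stays and the dispersion term is taken away? This single point yields an 18.0 kcal/mol barrier at B3LYP/def2-SVP//B3LYP-D3(BJ)/def2-SVP in the gas phase, in electronic energy, above the reactant at its lowest located minimum. Across the whole step it yields a reaction energy of -32.5 kcal/mol at B3LYP/def2-SVP//B3LYP-D3(BJ)/def2-SVP in the gas phase, in electronic energy, between the reactant and the product, each at its lowest located minimum. In electronic energy in the gas phase, the change from B3LYP-D3(BJ)/def2-SVP to B3LYP/def2-SVP//B3LYP-D3(BJ)/def2-SVP raises the barrier, counted from the reactant at its lowest located minimum, by 1.9 kcal/mol.

Now the dispersion term returns and the basis set changes. Which numbers come with B3LYP-D3(BJ)/6-31G(d)? The saddle point here stands at a 14.5 kcal/mol barrier at B3LYP-D3(BJ)/6-31G(d)//B3LYP-D3(BJ)/def2-SVP in the gas phase, in electronic energy, above the reactant at its lowest located minimum. The step as a whole has a reaction energy of -28.7 kcal/mol at B3LYP-D3(BJ)/6-31G(d)//B3LYP-D3(BJ)/def2-SVP in the gas phase, in electronic energy, between the reactant and the product, each at its lowest located minimum. In electronic energy in the gas phase, the change from B3LYP-D3(BJ)/def2-SVP to B3LYP-D3(BJ)/6-31G(d)//B3LYP-D3(BJ)/def2-SVP lowers the barrier, counted from the reactant at its lowest located minimum, by 1.6 kcal/mol.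

The last level changes functional and basis set at once. What does it give on the same structures? The saddle point comes out with a 19.4 kcal/mol barrier at ωB97X-D/6-311+G(d,p)//B3LYP-D3(BJ)/def2-SVP in the gas phase, in electronic energy, above the reactant at its lowest located minimum. The step as a whole has a reaction energy of -31.1 kcal/mol at ωB97X-D/6-311+G(d,p)//B3LYP-D3(BJ)/def2-SVP in the gas phase, in electronic energy, between the reactant and the product, each at its lowest located minimum. In electronic energy in the gas phase, the change from B3LYP-D3(BJ)/def2-SVP to ωB97X-D/6-311+G(d,p)//B3LYP-D3(BJ)/def2-SVP raises the barrier, counted from the reactant at its lowest located minimum, by 3.3 kcal/mol.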